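`C[CH2:5][C-:2]=[NH2+:1]`

A: Two bonds carry this step. C2-H5 forms and C5-H5 breaks. The reactant is `C[CH2:5][C-:2]=[NH2+:1]` and the product is `C/[CH:5]=[CH:2]\[NH2:1]`.

B: Let me read the labels. H5 starts on C5, the carbon that also bears the methyl group. C2 is the neighbouring carbon, drawn with a negative formal charge and a double bond to N1, which is drawn with a positive one. So the hydrogen moves from one carbon to the adjacent one.

A: Yes. C2, C5 and H5 are the reacting atoms, and they form a ring of three atoms in the transition state. The drawing changes around them as well. N1-C2 drops to a single bond, and C2-C5 rises to a double bond. Both formal charges are gone in the product, and N1 ends as a plain amino group on an alkene.

B: Then I have questions. Where along the path does the transition state lie? How far has each of the two bonds to H5 come at the points we can look at? Does the path run through in one go? And how high is the top?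

A: We need conventions to start with. For anything said on how far a bond has changed, the bond orders are of Wiberg's kind, in the IAO basis. For the energies, unless something else is named, an energy here is an electronic energy at B3LYP-D3(BJ)/def2-SVP in the gas phase, and a barrier is counted from the minimum at the reactant end of the path.

B: Start with the shape of the path.

A: According to the calculation, the path has a single stage.

B: Then take me to the middle of the stretch. What I want to see there is H5 between its two carbons, with both distances and both bond orders side by side.

A: The calculation gives that point as follows for the molecule: 50% into the stretch of the path in which the bonds change, the electronic energy at B3LYP-D3(BJ)/def2-SVP in the gas phase stands at 26.5 kcal/mol above the minimum at the reactant end of the path; C2-H5 is 1.33 Å long (bond order 0.43), C5-H5 is 1.33 Å long (0.48).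

B: Where does each of the two bonds pass the midpoint of its own change?

A: By the calculation, C5-H5 reaches half of its change at 51% of the stretch of the path in which the bonds change, and C2-H5 reaches half of its change at 54% of that stretch.

B: And the transition state itself?

A: In the calculation the transition state comes at 54% of that stretch, and judged by how far the bond changes have come, the transition state is central.

B: Now the height of the top, counted as you said.

A: The calculation gives a 26.7 kcal/mol barrier in electronic energy above the minimum at the reactant end of the path at B3LYP-D3(BJ)/def2-SVP in the gas phase.

B: Is there a second level on the same geometry?

A: There is, and it gives a 27.9 kcal/mol barrier in electronic energy above the minimum at the reactant end of the path at ωB97M-V/def2-TZVP//B3LYP-D3(BJ)/def2-SVP in the gas phase.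

B: Then go on past the top, toward the product end. The things to look at are the same two bonds to H5 again, and where the energy stands.

A: On the product side the calculation has this point: 73% into the stretch of the path in which the bonds change, the electronic energy at B3LYP-D3(BJ)/def2-SVP in the gas phase stands at 19.7 kcal/mol above the minimum at the reactant end of the path; C2-H5 is 1.20 Å long (bond order 0.73), C5-H5 is 1.54 Å long (0.19).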